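`FC(F)(F)O[C:5]1=[C:4](Cl)[CH2:3][N:1]=[N:9][CH2:2]1`

The bonds to be broken are C3-N1 and C2-N9, in the reaction `FC(F)(F)O[C:5]1=[C:4](Cl)[CH2:3][N:1]=[N:9][CH2:2]1>>FC(F)(F)O[C:5]([C:4](Cl)=[CH2:3])=[CH2:2].[N:1]#[N:9]`. The step drawn here, read from left to right, is a retro-Diels-Alder loss of dinitrogen from a 3,6-dihydropyridazine to a diene. The reactant is one neutral molecule built on a six-membered ring, which reads N1, N9, C2, C5, C4, C3 and back to N1. N1 and N9 are joined by a double bond, and each nitrogen holds one ring carbon: N1 holds the methylene carbon C3, and N9 holds the methylene carbon C2. C4 and C5 carry the ring's other double bond. C5 bears the trifluoromethoxy group, bound through its oxygen, and C4 bears a chlorine atom. C2 and C3 carry two hydrogens each and no other substituent. Both substituents of the ring therefore stand on the carbon-carbon double bond, one on each of its carbons. Once C3-N1 and C2-N9 are broken, the ring is open and the two nitrogens leave as a molecule of their own, dinitrogen, in which N9-N1 rises to a triple bond. On the carbon side, C3-C4 rises to a double bond, C5-C2 rises to a double bond, and C4-C5 drops to a single bond. The four carbons now form an open chain, C3, C4, C5, C2, with a methylene end on each side, the chlorine atom on C4 and the trifluoromethoxy group on C5. The geometries come from B3LYP-D3(BJ)/def2-SVP; the barriers, electronic energies in the gas phase, count from the reactant at its lowest located minimum. 10.2 kcal/mol at B3LYP-D3(BJ)/def2-SVP, 8.3 kcal/mol at B3LYP-D3(BJ)/def2-TZVP: this step's barrier moves by -1.9 kcal/mol between the two. Of its class 326 steps are computed alike: for them that move has a median of -1.7 kcal/mol, and eight of ten lie between -2.0 kcal/mol and -1.2 kcal/mol: this step lies inside that span. What to allow for on a next step of this class computed alike: 0.5 kcal/mol around the barrier at B3LYP-D3(BJ)/def2-SVP with the class's median added, as in eight of ten or more of these steps. For this step too the sum came within the allowance: 8.5 kcal/mol, 0.2 kcal/mol from its barrier at B3LYP-D3(BJ)/def2-TZVP.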